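`CN(C)C(=O)[C@H:9]1[CH2:8][N:3](C)[C:1]1=O`

The bonds to follow are C9-C1 and C8-N3, in the reaction as drawn: `CN(C)C(=O)[C@H:9]1[CH2:8][N:3](C)[C:1]1=O>>CN(C)C(=O)[CH:9]=[CH2:8].C[N:3]=[C:1]=O`.

The step drawn here, read from left to right, is a [2+2] cycloreversion of a beta-lactam to an alkene and an isocyanate.

What stands on the left? One molecule, `CN(C)C(=O)[C@H:9]1[CH2:8][N:3](C)[C:1]1=O`, the beta-lactam: a four-membered ring of C1, N3, C8 and C9, with C1 as its carbonyl carbon.

What stands on the right? Two separate molecules. The alkene `[CH2:8]=[CH:9]C(=O)N(C)C` holds C9 and C8, and the isocyanate `C[N:3]=[C:1]=O`, methyl isocyanate, holds N3 and C1.

Which bonds are gone? C9-C1 breaks and C8-N3 breaks. These two ring bonds share no atom, and the ring opens into two pieces.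

Which bonds are new on the product side? No bond joins a pair of atoms that was unbonded in the reactant. C9-C8 rises to a double bond, and N3-C1 rises to a double bond.

What sits at the reacting atoms? The dimethylamide group stands on C9, which also carries one hydrogen and is a stereocentre as drawn; in the alkene C9 is a doubly bonded carbon with no stereocentre, and C8 is the methylene end. The methyl group stands on N3. The oxygen on C1 is the oxygen of the isocyanate.

Each reaction energy is the difference between the separate, relaxed molecules of the two sides: what the product side has, less what the reactant side has; the class is one in which one molecule becomes two; the geometries, the harmonic frequencies and the energies all come from one level, B3LYP-D3(BJ)/def2-SVP in the gas phase; 298.15 K, every species an ideal gas at 1 atm.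

This step's reaction energy: 21.6 kcal/mol in electronic energy, 3.3 kcal/mol in free energy; the correction is -18.3 kcal/mol.

By itself the entropy term is -15.5 kcal/mol: each of the two products has translation and rotation of its own, where the one reactant had a single share; the remaining -2.8 kcal/mol of the correction comes from zero-point energy and thermal enthalpy.

Whatever the class, over 8,144 computed steps in which one molecule becomes two, the largest with 24 non-hydrogen atoms, the correction has a median of -15.1 kcal/mol, and four in five lie between -17.1 kcal/mol and -13.3 kcal/mol; a step of an unknown class can go by this: take 15.1 kcal/mol off its electronic reaction energy, give or take 2.0 kcal/mol. The margin is too narrow for some kinds of splitting, though, which take off about 18 kcal/mol.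

Counting this class alone, 46 steps give a median correction of -16.8 kcal/mol, four in five between -17.9 kcal/mol and -16.2 kcal/mol; the step told here stands under that range.

For a further step of the class: take 16.8 kcal/mol off its electronic reaction energy to obtain the one in free energy; margin 1.1 kcal/mol (how far that range reaches from its median); a margin here is on the correction alone, not on the reaction energy's own accuracy.

For this step the count of molecules alone leads to 6.5 kcal/mol, the calculation to 3.3 kcal/mol: a gap of 3.2 kcal/mol, outside the count's margin of 2.0 kcal/mol.

With the class known, 21.6 kcal/mol less 16.8 kcal/mol comes to 4.8 kcal/mol, which leaves 1.5 kcal/mol to the computed 3.3 kcal/mol, outside the class's margin of 1.1 kcal/mol; of the two the class's rule lands nearer.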